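How high is the barrier of this step: `CCn1cc(N(C[CH:9]=[CH2:8])C(=O)Nc2cc(C(C)(C)C)sc2C(=O)OC)[c:5]c1>>CCn1cc2[c:5](c1)[CH2:8][CH:9]CN2C(=O)Nc1cc(C(C)(C)C)sc1C(=O)OC`?

The answer begins with the structures. In the reactant, C5 is the radical centre, a ring carbon with no substituent in the five-membered ring that carries the ethyl group on nitrogen. Its neighbour in that ring bears a second nitrogen. This nitrogen holds the allyl group, in which C9 is double-bonded to the terminal carbon C8, and a carbonyl group joined through a further nitrogen to a thiophene ring with a tert-butyl group and a methyl ester. C8-C5 forms. C8-C9 becomes single, and the product is drawn with its radical centre on C9. As drawn, the step is a closure of a six-membered ring by an aryl radical on an allyl group.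

How long is the forming C8-C5 bond at the saddle point, and what length does C8-C9 take there? The computation gives a C8-C5 distance of 2.32 Å at the transition state, with C8-C9 of length 1.35 Å at the transition state. For comparison, the optimised structures have C8-C9 measuring 1.32 Å at the path's start and C8-C9 measuring 1.49 Å at the path's product end. The new bond appears as C8-C5 measuring 1.50 Å in the path's last minimum.

Now the energies: gas-phase electronic energy is meant, counted from the reactant-side minimum. Geometries and energies come from OrbMol v2 (a neural network potential). What does the climb to this transition state cost, and where does the step finish? The ring closure has a barrier of 5.0 kcal/mol. The step as a whole comes with a reaction energy of -42.5 kcal/mol, from one end of the path to the other. The path was followed from a single starting conformer. The potential imitates ωB97M-V in def2-TZVPD.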